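For the step `COC1C[N:8]([CH3:9])C1>>COC1C[NH+:8]([CH2-:9])C1`, in which a methyl group C9 sits on the ring nitrogen N8, what is the barrier, where does it stand among the steps of its class, and what allowance does a next step of that class take? In this step, as in every member of its class, a hydrogen-nitrogen bond forms and a carbon-hydrogen bond breaks; the members are steps that start from one molecule, all from two public data sets and recomputed here. Of a structure only the changing bonds, and which of them have an atom in common, decide on membership; 9 non-hydrogen atoms is the largest member's size. The reactant is an azetidine, a saturated ring of four atoms: N8 and three carbons. N8 is a neutral tertiary amine nitrogen with three carbon neighbours, the two ring methylene carbons and the methyl carbon C9. The ring carbon across from N8 carries a methoxy group. C9 bears three hydrogens, one of which is H9. The two bonds that change share H9: C9-H9 breaks and N8-H9 forms. C9 and N8 are directly bonded, so H9 passes between neighbouring atoms. The product is a nitrogen ylide: N8 now bears the former H9 and a formal positive charge, and C9, a methylene end with two hydrogens, bears a formal negative charge. Both barriers are electronic energies in the gas phase, counted from the minimum at the reactant end of the path, on geometries from B3LYP-D3(BJ)/def2-SVP. This step's barrier reads 81.5 kcal/mol at B3LYP-D3(BJ)/def2-SVP and 80.1 kcal/mol at ωB97M-V/def2-TZVP, a move by -1.4 kcal/mol. Of its class 223 steps are computed alike: for them that move has a median of -0.8 kcal/mol, and eight of ten lie between -2.2 kcal/mol and +1.9 kcal/mol: this step lies inside that span. The class's median move, -0.8 kcal/mol, is smaller than the allowance, so it is the allowance that counts; for a next step of this class computed alike, add the class's median to its barrier at B3LYP-D3(BJ)/def2-SVP and allow 2.7 kcal/mol either way for the barrier at ωB97M-V/def2-TZVP: of the steps counted, eight of ten or more bear that out. With nothing added this step's barriers at B3LYP-D3(BJ)/def2-SVP and at ωB97M-V/def2-TZVP lie 1.4 kcal/mol apart; the sum with the median, 80.7 kcal/mol, is 0.6 kcal/mol off, within the allowance. The 223 steps counted include this step.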